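Here is the reaction, `C[C:8](=O)[O:7]/[CH:4]=[CH:1]\[CH:2]=[N:5]\c1cccc(C#N)c1>>C[C:8](=O)[N:5](c1cccc(C#N)c1)/[CH:2]=[CH:1]\[CH:4]=[O:7]`: N5-C8 has to form and O7-C8 has to break. As drawn, from left to right, this step is a 1,5-shift of an acyl group from oxygen to nitrogen.

What are you looking at on the left? The reactant is an enol ester and an imine in one open chain. C8 is the carbonyl carbon of an acetyl group, and it bears a methyl group, its own carbonyl oxygen and O7. O7 is joined to C4, C4 carries a double bond to C1, C1 is joined by a single bond to C2, and C2 carries a double bond to N5. The chain from O7 to N5 therefore runs through C4, C1 and C2, and each of those three carbons bears one hydrogen. The drawing places O7 and C2 on the same side of the double bond between C4 and C1. What sits on N5? A phenyl ring, and that ring carries a cyano group at the meta position, counted from N5.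

Where does the acetyl group end up? On N5. And what happens to the bonds of the chain? C2-C1 rises to a double bond, and C4-O7 rises to a double bond. N5-C2 drops to a single bond, and C1-C4 drops to a single bond. The product is an amide: N5 now bears the acetyl group, the phenyl ring and C2, and C4 is now an aldehyde carbon. As drawn, N5 and C4 stand on the same side of the new double bond.

Barriers from the reactant at its lowest located minimum, in electronic energy, in the gas phase, on geometries optimised at B3LYP-D3(BJ)/def2-SVP. +2.9 kcal/mol: by so much this step's barrier moves from B3LYP-D3(BJ)/def2-SVP, 13.6 kcal/mol, to ωB97M-V/def2-TZVP, 16.5 kcal/mol. Of its class 96 steps are computed alike: for them that move has a median of +2.3 kcal/mol, and eight of ten lie between +1.2 kcal/mol and +3.1 kcal/mol: this step lies inside that span. What to allow for on a next step of this class computed alike: 1.1 kcal/mol around the barrier at B3LYP-D3(BJ)/def2-SVP with the class's median added, as in eight of ten or more of these steps. This step's own sum, 15.9 kcal/mol, misses its barrier at ωB97M-V/def2-TZVP by 0.6 kcal/mol: within the allowance; without the median added the miss is 2.9 kcal/mol; this step is one of the 96 steps counted.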